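How high is the barrier for `C[C:1]1=[C:5](c2cccc([N+](=O)[O-])c2)[CH2:6][C:4](=[O:8])[CH2:3]1>>C[C:1]([C:5](c1cccc([N+](=O)[O-])c1)=[CH2:6])=[CH2:3].[C-:4]#[O+:8]`, and what does its transition state look like?

Let us start with what the forecaster had in hand and what it lacked. It had the drawn structures and the bonds that change, and it saw no number of the calculation. You can read the same drawing yourself. In the ketone, a five-membered ring runs through C1, C5, C6, C4 and C3. C4 carries O8 as a carbonyl group, and its two ring neighbours, C3 and C6, are methylene carbons. C1 and C5 share the ring double bond; C1 carries a methyl group and C5 a nitrophenyl ring. Across the arrow, C6-C4 breaks and C3-C4 breaks, so C4 leaves the ring with O8. C5-C1 drops to a single bond, while C6-C5 and C1-C3 each rise to a double bond.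

The step drawn here, read from left to right, is a cheletropic loss of carbon monoxide from a cyclic ketone to a diene.

Now follow the forecaster's thinking. The forecaster pictured both bonds to C4 breaking in one event. The forecaster reasoned that these two carbon-carbon single bonds would have to stretch before the new pi bonds and the carbon-oxygen triple bond paid the energy back. The forecaster assumed that the remote nitro group would have little effect on the height of the barrier. From this the forecaster inferred a value for the barrier. It reasoned that the diene and free carbon monoxide should be less bound than the ketone, so the transition state should not be early. The forecaster pictured a central transition state, with both bonds stretched beyond a single bond and short of nonbonded separation. For the two lengths, the forecaster argued that the aryl group on C5 would stabilise developing electron density at C6 better than the methyl group would at C3. The forecaster concluded that C6-C4 should run ahead and be the longer bond, and that C3-C4 should lag.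

With that reasoning laid out, we can turn to the calculation, one question at a time. Barriers are counted from the minimum at the reactant end of the path; unless something else is named they are given in electronic energy, in the gas phase, at M06-2X/def2-TZVP//B3LYP-D3(BJ)/def2-SVP. How much does the step cost? The calculation gives it a 55.5 kcal/mol barrier in electronic energy above the minimum at the reactant end of the path at M06-2X/def2-TZVP//B3LYP-D3(BJ)/def2-SVP in the gas phase. The blind forecast of 50.0 kcal/mol for the barrier in electronic energy above the minimum at the reactant end of the path at M06-2X/def2-TZVP//B3LYP-D3(BJ)/def2-SVP in the gas phase came out 5.5 kcal/mol too low. The overall step comes with a reaction energy of 24.7 kcal/mol in electronic energy between the minima at the two ends of the path at M06-2X/def2-TZVP//B3LYP-D3(BJ)/def2-SVP in the gas phase.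

Next, look at the geometry of the two breaking bonds. The optimised ketone has C6-C4 at 1.53 Å at the reactant end of the path and C3-C4 at 1.53 Å. The saddle-point structure has C6-C4 at 2.08 Å at the transition state. The forecast of 2.25 Å for C6-C4 came out 0.17 Å too long. The other breaking bond stands at C3-C4 at 2.16 Å. The forecast of 2.05 Å for C3-C4 came out 0.11 Å too short, which counts as a hit. But the guess that C6-C4 would be the longer bond does not hold: C3-C4 has stretched further.

Lengths are one measure, and the electrons give us another. For what comes next, the bond orders are of Wiberg's kind, in the IAO basis and the charges are IAO charges, at B3LYP-D3(BJ)/def2-SVP. The saddle point holds a C6-C4 bond order of 0.43 at the transition state and a C3-C4 bond order of 0.38. Along the four-carbon chain, that structure has a C6-C5 bond order of 1.38, a C1-C3 bond order of 1.43 and a C5-C1 bond order of 1.34. The departing pair of atoms shows a C4-O8 bond order of 2.24. The departing carbon itself has a charge of 0.40 e on C4 at the reactant end of the path and then a charge of 0.21 e on C4 at the transition state.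

And how far have the bonds come by that point? C6-C4 has covered 56% of the way to its product bond order, and C3-C4 has covered 61% of the way to its product bond order. The two breaking bonds have made 58% of their change in bond order on average. The path runs in one stage, with a synchronicity of 0.96 at the transition state. As for the place of the saddle point along the path, the blind forecast that the transition state would be central holds: this is a central transition state.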